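`[H]/N=C/[C:6](N)([C:1]#C)[C-:3]=[NH2+:7]`

Two bonds have to be dealt with at once: C3-C1 forms, and C6-C1 breaks. Read from the drawn reaction `[H]/N=C/[C:6](N)([C:1]#C)[C-:3]=[NH2+:7]>>[H]/N=C/[C:6](N)=[C:3](/[C:1]#C)[NH2:7]`, the ethynyl group leaves C6 and arrives at its neighbour C3. In the reactant `[H]/N=C/[C:6](N)([C:1]#C)[C-:3]=[NH2+:7]` the carbon C3 carries a formal negative charge and is drawn with a double bond to N7, which carries the formal positive charge. In the product `[H]/N=C/[C:6](N)=[C:3](\[NH2:7])[C:1]#C` both charges are gone: C3-N7 drops to a single bond, and C3-C6 rises to a double bond. At the saddle point C1, C3 and C6 form a ring of three atoms, while N7 stands outside it.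

What has to be known before any height is quoted? The convention, for one thing: energies are given in electronic energy at B3LYP-D3(BJ)/def2-SVP in the gas phase, unless something else is named, and a barrier is counted from the minimum at the reactant end of the path. The saddle point and the minima on both sides were optimised at B3LYP-D3(BJ)/def2-SVP, and every other level is a single point on those structures.

How high is the barrier for moving the ethynyl group at the geometry's own level? The calculation finds a barrier in electronic energy above the minimum at the reactant end of the path at B3LYP-D3(BJ)/def2-SVP in the gas phase that comes to 24.2 kcal/mol. What does the same step cost once the dispersion term is left out of the name of the level? The single points give a barrier in electronic energy above the minimum at the reactant end of the path at B3LYP/def2-SVP//B3LYP-D3(BJ)/def2-SVP in the gas phase that comes to 23.8 kcal/mol. And what number appears with the third level on the same structures? There the result is a barrier in electronic energy above the minimum at the reactant end of the path at M06-2X/def2-TZVP//B3LYP-D3(BJ)/def2-SVP in the gas phase that comes to 27.8 kcal/mol.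

A sceptic also asks where the path ends. At the geometry's own level the step has a reaction energy of -49.9 kcal/mol in electronic energy between the minima at the two ends of the path at B3LYP-D3(BJ)/def2-SVP in the gas phase. Next in the list comes a reaction energy of -50.5 kcal/mol in electronic energy between the minima at the two ends of the path at B3LYP/def2-SVP//B3LYP-D3(BJ)/def2-SVP in the gas phase. The third level yields a reaction energy of -44.9 kcal/mol in electronic energy between the minima at the two ends of the path at M06-2X/def2-TZVP//B3LYP-D3(BJ)/def2-SVP in the gas phase.

How far apart do the barriers stand, level by level? Set against B3LYP-D3(BJ)/def2-SVP, B3LYP/def2-SVP//B3LYP-D3(BJ)/def2-SVP moves the barrier, counted from the minimum at the reactant end of the path, by 0.4 kcal/mol, which counts as about the same, both in electronic energy in the gas phase. Set against B3LYP-D3(BJ)/def2-SVP, M06-2X/def2-TZVP//B3LYP-D3(BJ)/def2-SVP raises the barrier, counted from the minimum at the reactant end of the path, by 3.6 kcal/mol, both in electronic energy in the gas phase.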